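The reaction as drawn is `c1cc(c2c(c(c(c[n:6]2)C(=O)Nc2n(ccn2)C)O)c1)C(F)(F)F.C[CH2:2][Br:4]>>FC(c1cccc2c1[n+:6](cc(c2O)C(=O)Nc1n(ccn1)C)[CH2:2]C)(F)F.[Br-:4]`. In the substrate N6 is a ring nitrogen with no substituent of its own. One ring neighbour is a carbon bearing a single hydrogen, and the next carbon along carries the amide carbonyl group. The other ring neighbour is a ring-fusion carbon, and the adjacent carbon of the benzo ring carries the trifluoromethyl group. In the bromoethane C2 is a methylene carbon that holds a methyl group and Br4. In the product N6 bears a formal positive charge and an ethyl group, and Br4 appears as bromide. N6-C2 forms and C2-Br4 breaks in the same step. The step is a halide displacement at carbon by the ring nitrogen of a pyridine-type ring.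

How high is the saddle point of this step? What becomes of that figure when the kind of energy changes? And from which zero is it read? For the numbers, the scale is gas-phase electronic energy, from the isolated molecules, if nothing else is said. OrbMol v2 (a neural network potential) supplied the energies and coordinates. For the step as drawn the computation finds a barrier of 39.8 kcal/mol, in electronic energy, above the separate molecules. The path was traced from one initial conformer.

The next kind of energy on hand is free energy, with low modes treated after Grimme. In that treatment each vibration's entropy lies between that of a harmonic oscillator and that of a free rotor, nearer the rotor the softer the vibration, while zero-point energy and enthalpy stay harmonic. Here on the scale of free energy (low modes treated after Grimme, 1 atm and 298 K), the barrier from the separated molecules lies 13.7 kcal/mol higher than in electronic energy. The saddle point then carries a barrier of 53.5 kcal/mol, in free energy, above the separated molecules.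

A step with two partners offers two zeros for the count. How high is the same saddle point when read from the other zero? The electronic figure is a barrier of 43.6 kcal/mol, in electronic energy, above the partners' complex. Put as a gap between the zeros, the electronic barrier is 3.8 kcal/mol higher from the partners' complex than from the separate molecules. The free-energy figure on that zero is a barrier of 45.2 kcal/mol, in free energy, above the complex of the two partners. The potential approximates ωB97M-V/def2-TZVPD.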